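The groups at the reacting atoms can be read straight off `[CH:1]#[N+:6][O-:8].CC[C:7]#[C:4]C(=O)OC>>CC[c:7]1[o:8][n:6][cH:1][c:4]1C(=O)OC`. On the left stands `[CH:1]#[N+:6][O-:8]`, a nitrile oxide whose carbon C1 bears a single hydrogen and is joined by a triple bond to N6. N6 carries a formal positive charge, and O8, bonded to N6, carries a formal negative charge. Beside it stands `CC[C:7]#[C:4]C(=O)OC`, an alkyne whose two triple-bonded carbons bear different groups: C7 bears an ethyl group, and C4 bears a methyl ester, with the carbonyl carbon of the ester attached directly to C4.

As drawn, from left to right, this step is a 1,3-dipolar cycloaddition of a nitrile oxide to an alkyne.

The product, `CC[c:7]1[o:8][n:6][cH:1][c:4]1C(=O)OC`, holds a five-membered ring. Going round it, C1 is bonded to C4, C4 to C7, C7 to O8, O8 to N6, and N6 back to C1. Two new bonds join the two molecules. C1-C4 forms between the carbon of the nitrile oxide and the alkyne carbon that bears the ester. O8-C7 forms between the oxygen of the nitrile oxide and the alkyne carbon that bears the ethyl group. The substituents stay where they were: the hydrogen remains on C1, the ester on C4 and the ethyl group on C7. In the product, the ester-bearing C4 therefore stands between C1 and C7, and the ethyl-bearing C7 stands next to O8.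

The other three ring bonds link atoms that were already bonded to each other in the reactants. N6-O8 joins the same two atoms on both sides of the drawn reaction. C1-N6 and C4-C7 are each drawn as triple bonds on the left, and each is a ring bond on the right. The formal charges on N6 and O8 are gone from the product, and every atom of both molecules ends up in it.

At the saddle point, the reacting atoms C1, C4, C7, O8 and N6 form a ring of five atoms. A path was followed from that point down to both ends. The drawn structures leave open how far C1-C4 and O8-C7 have come at the saddle point.

A bond's progress is the share made of its change in Wiberg bond order from end to end of the path; the energies, electronic, in the gas phase, at B3LYP-D3(BJ)/def2-SVP, count from the complex of the two partners. The step has a barrier of 17.5 kcal/mol and a reaction energy of -80.7 kcal/mol. At the saddle point C1-C4 measures 2.23 Å (bond order 0.25) and O8-C7 measures 2.41 Å (bond order 0.17). 18%: so far, on the mean, the two forming bonds have come at the saddle point; over 118 steps of the class, computed alike, the median is 18%, and the middle eight tenths run from 16% to 20%: this step lies inside that span. Cut in two at their median reaction energy, -76.2 kcal/mol, these steps part so: the more downhill half has its saddle points at a median of 17%, the other half at 19%: in this class the bonds have come less far at the saddle points of the more downhill steps; this step is of the more downhill half. Three classes computed alike, in the order of their median reaction energies, each with that median and with the median of how far the bonds have come at its saddle points: this step's own class, 118 steps: -76.2 kcal/mol, 18%; 37 steps of the kind a transfer of two hydrogens from formic acid to an imine, drawn as one step: -17.3 kcal/mol, 50%; 210 steps of the kind an electrocyclic ring opening of a cyclobutene: -9.5 kcal/mol, 45%.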